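`CC(C)c1cccc[n:4]1.C[CH2:3][Cl:2]`

The ring nitrogen N4 of `CC(C)c1cccc[n:4]1` has an isopropyl group on the ring carbon next to it, and C3 of `C[CH2:3][Cl:2]` carries Cl2 and a methyl group. The step as drawn is `CC(C)c1cccc[n:4]1.C[CH2:3][Cl:2]>>CC(C)c1cccc[n+:4]1[CH2:3]C.[Cl-:2]`. N4-C3 forms and C3-Cl2 breaks. The right side shows N4 with a formal positive charge and Cl2 as a chloride anion. The step drawn here, read from left to right, is a Menshutkin-type alkylation of an azine at nitrogen by an alkyl halide.

What can the structures alone say about the height of the barrier? The forecaster reasoned that the isopropyl group would stand right where the incoming ethyl group must approach, and that this should raise the barrier. It also reasoned that chloride would be a mediocre leaving group on an unactivated carbon. Both points were expected to add to the barrier. And what of the energy of the whole step? The forecaster expected a mildly exothermic reaction. It reasoned that solvating a single chloride and a delocalized cation would not fully repay the lost carbon-chlorine bond. The isopropyl group next to the new ethyl group should also make the product less favourable.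

Before any barrier can be quoted, what has to be fixed? The kind of energy, the zero, the level and the medium all have to be named. Unless something else is named, an energy here is an electronic energy at ωB97M-V/def2-TZVP on geometries from B3LYP-D3(BJ)/ma-def2-SVP (with p functions on hydrogen) in a conductor-like polarizable continuum model of acetonitrile, and a barrier is counted from the separated molecules; the geometries were optimised in that medium too. On that footing, the calculation arrives at a barrier in electronic energy above the separated molecules at ωB97M-V/def2-TZVP//B3LYP-D3(BJ)/ma-def2-SVP (with p functions on hydrogen) in a conductor-like polarizable continuum model of acetonitrile that comes to 20.6 kcal/mol. The blind forecast of 28.0 kcal/mol for the barrier in electronic energy above the separated molecules at ωB97M-V/def2-TZVP//B3LYP-D3(BJ)/ma-def2-SVP (with p functions on hydrogen) in a conductor-like polarizable continuum model of acetonitrile lies 7.4 kcal/mol over the calculated value.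

Is a bare electronic energy enough, though? A sceptic asks next about the vibrations of the saddle point. Going from electronic energy to electronic energy with zero-point energy at B3LYP-D3(BJ)/ma-def2-SVP (with p functions on hydrogen) in a conductor-like polarizable continuum model of acetonitrile moves the barrier, counted from the separated molecules, by 0.4 kcal/mol, which counts as about the same. The barrier of that kind stands as a barrier in electronic energy with zero-point energy above the separated molecules at ωB97M-V/def2-TZVP//B3LYP-D3(BJ)/ma-def2-SVP (with p functions on hydrogen) in a conductor-like polarizable continuum model of acetonitrile that comes to 21.0 kcal/mol. What does enthalpy do? Going from electronic energy to enthalpy at B3LYP-D3(BJ)/ma-def2-SVP (with p functions on hydrogen) in a conductor-like polarizable continuum model of acetonitrile moves the barrier, counted from the separated molecules, by 0.6 kcal/mol, which counts as about the same. That step of the ladder brings a barrier in enthalpy above the separated molecules at ωB97M-V/def2-TZVP//B3LYP-D3(BJ)/ma-def2-SVP (with p functions on hydrogen) in a conductor-like polarizable continuum model of acetonitrile that comes to 21.2 kcal/mol.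

And free energy, the quantity a rate would need? Going from electronic energy to free energy (harmonic, 1 atm) at B3LYP-D3(BJ)/ma-def2-SVP (with p functions on hydrogen) in a conductor-like polarizable continuum model of acetonitrile raises the barrier, counted from the separated molecules, by 11.2 kcal/mol. The calculation then has a barrier in free energy (harmonic, 1 atm) above the separated molecules at ωB97M-V/def2-TZVP//B3LYP-D3(BJ)/ma-def2-SVP (with p functions on hydrogen) in a conductor-like polarizable continuum model of acetonitrile that comes to 31.8 kcal/mol. How are the low modes handled? That choice has to be stated too. The Grimme treatment yields a barrier in free energy (low modes after Grimme, 1 atm) above the separated molecules at ωB97M-V/def2-TZVP//B3LYP-D3(BJ)/ma-def2-SVP (with p functions on hydrogen) in a conductor-like polarizable continuum model of acetonitrile that comes to 33.0 kcal/mol. One more choice remains. The standard state of a dissolved species is the reference pressure or concentration at which its free energy is quoted. On the other reference, the harmonic treatment comes to a barrier in free energy (harmonic, 1 M) above the separated molecules at ωB97M-V/def2-TZVP//B3LYP-D3(BJ)/ma-def2-SVP (with p functions on hydrogen) in a conductor-like polarizable continuum model of acetonitrile that comes to 29.9 kcal/mol. Grimme's low modes on that reference bring a barrier in free energy (low modes after Grimme, 1 M) above the separated molecules at ωB97M-V/def2-TZVP//B3LYP-D3(BJ)/ma-def2-SVP (with p functions on hydrogen) in a conductor-like polarizable continuum model of acetonitrile that comes to 31.1 kcal/mol.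

Where does the step lead? The path ends with a reaction energy of -15.3 kcal/mol in electronic energy between the minima at the two ends of the path at ωB97M-V/def2-TZVP//B3LYP-D3(BJ)/ma-def2-SVP (with p functions on hydrogen) in a conductor-like polarizable continuum model of acetonitrile. The geometry level has a reaction energy of -23.2 kcal/mol in electronic energy between the minima at the two ends of the path at B3LYP-D3(BJ)/ma-def2-SVP (with p functions on hydrogen) in a conductor-like polarizable continuum model of acetonitrile. The products also show a reaction energy of -10.9 kcal/mol in electronic energy between the separate, relaxed molecules of the two sides at ωB97M-V/def2-TZVP//B3LYP-D3(BJ)/ma-def2-SVP (with p functions on hydrogen) in a conductor-like polarizable continuum model of acetonitrile. The blind forecast of -5.0 kcal/mol for the reaction energy in electronic energy between the separate, relaxed molecules of the two sides at ωB97M-V/def2-TZVP//B3LYP-D3(BJ)/ma-def2-SVP (with p functions on hydrogen) in a conductor-like polarizable continuum model of acetonitrile lies 5.9 kcal/mol over the calculated value.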